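The forecaster in this case had the two structures, the bonds that change, the level of theory and the medium in front of it; it had no number from the calculation, neither an energy nor a distance. The step as drawn is `C[Si:8](C)(C)[CH2:4][C:5](Cc1ncco1)=[O:7]>>C[Si:8](C)(C)[O:7][C:5](Cc1ncco1)=[CH2:4]`. The step drawn here, read from left to right, is a 1,3-shift of a silyl group from carbon to oxygen.

On the left, Si8 carries three methyl groups and is bonded to C4, a methylene carbon attached to the carbonyl carbon C5, whose double bond goes to O7. On the right, Si8 sits on O7, and C5 is joined to a terminal methylene carbon, C4, through a double bond. Si8-O7 forms and Si8-C4 breaks, while C5-O7 drops to a single bond and C4-C5 rises to a double bond. A further methylene group links the remaining position of that carbonyl carbon to a five-membered ring with one nitrogen and one oxygen. That ring is drawn alike on both sides.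

The forecaster pictured silicon with five neighbours at the saddle point, bridging C4 and O7. The forecaster reasoned that the barrier would be the price of that cyclic geometry and of a hypervalent silicon. The forecaster assumed that the bond to the departing carbon would be clearly stretched and that the bond to the arriving oxygen would still be long. The forecaster argued that a strong silicon-oxygen bond replacing a weaker silicon-carbon bond would make the step exothermic. It concluded that this pull would place the saddle point early.

The computed structures can now be taken one contact at a time, starting with silicon and carbon. In the calculation this bond stands as Si8-C4 at 1.93 Å at the reactant end of the path and as Si8-C4 at 2.31 Å at the transition state. The forecast of 2.30 Å for Si8-C4 was 0.01 Å too short, which counts as a hit.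

On the oxygen side, the computed geometry has Si8-O7 at 1.70 Å at the product end of the path and Si8-O7 at 2.02 Å at the transition state. The forecast of 2.00 Å for Si8-O7 was 0.02 Å too short, which counts as a hit.

Distances alone leave open how the electrons are shared among these atoms. By bond order is meant the Wiberg bond order in the IAO basis, by charge the IAO charge, at B3LYP-D3(BJ)/def2-SVP. What do the three atoms of the migrating contact carry? The calculation assigns a charge of 1.12 e on Si8 at the reactant end of the path and a charge of 1.21 e on Si8 at the transition state. The oxygen shows a charge of -0.42 e on O7 at the reactant end of the path and a charge of -0.52 e on O7 at the transition state. For the methylene carbon, the values are a charge of -0.57 e on C4 at the reactant end of the path and a charge of -0.53 e on C4 at the transition state.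

The two contacts to silicon come out with an Si8-C4 bond order of 0.34 and an Si8-O7 bond order of 0.37. Around the carbonyl carbon, the computed saddle point has a C4-C5 bond order of 1.40 and a C5-O7 bond order of 1.37.

How far along the path does this structure stand? Si8-C4 stands at 57% of its change in bond order, and Si8-O7 stands at 48% of its change in bond order. The two forming and breaking bonds have made 53% of their change in bond order on average, with a synchronicity of 0.91 at the transition state. The blind forecast that the transition state would be early does not hold: the saddle point is central.

Energy is the remaining question. Energies are given in electronic energy at ωB97M-V/def2-TZVP//B3LYP-D3(BJ)/def2-SVP in the gas phase, unless something else is named, and a barrier is counted from the reactant at its lowest located minimum. The path has a single stage. The overall balance of the step comes to a -9.6 kcal/mol reaction energy in electronic energy between the separate, relaxed molecules of the two sides at ωB97M-V/def2-TZVP//B3LYP-D3(BJ)/def2-SVP in the gas phase. The climb comes out as a 32.5 kcal/mol barrier in electronic energy above the reactant at its lowest located minimum at ωB97M-V/def2-TZVP//B3LYP-D3(BJ)/def2-SVP in the gas phase. The blind forecast of 28.0 kcal/mol for the barrier in electronic energy above the reactant at its lowest located minimum at ωB97M-V/def2-TZVP//B3LYP-D3(BJ)/def2-SVP in the gas phase was 4.5 kcal/mol too low.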